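`[Cl:8][C:4][Cl:7].CCOC[C:1]#[CH:3]`

Start with the reacting atoms. C4 carries the two chlorines Cl7 and Cl8 and nothing else: a carbon with two bonds and no formal charge, so this partner is dichlorocarbene. The other partner is a terminal alkyne. C3 is the end carbon and carries one hydrogen. C1 carries a methylene, and that methylene leads to the ether oxygen with its ethyl group, so the oxygen stands two bonds away from C1 and is not on the triple bond itself. The two alkyne carbons are therefore inequivalent: a hydrogen on C3, the ethoxymethyl chain on C1.

The step as drawn, with labels on the reacting atoms, is `[Cl:8][C:4][Cl:7].CCOC[C:1]#[CH:3]>>CCOC[C:1]1=[CH:3][C@@:4]1([Cl:8])[Cl:7]`.

Now go through it atom by atom. C4 ends up bonded to C1 and to C3 as well as to both chlorines, so it holds four bonds in the product. C4-C3 forms and C4-C1 forms in the same step, two new bonds on one carbon. C3-C1 drops from a triple to a double bond. The hydrogen stays on C3 and the chain stays on C1. No atom leaves: every atom of both partners is in the product, so this is a plain addition of the carbene across the triple bond. The bonds of the chain, from the methylene out to the ethyl group, are the same on both sides as drawn. The product is a cyclopropene: a three-membered ring with one double bond in it, both chlorines on the ring carbon outside that double bond, and the ethoxymethyl chain on one end of the double bond.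

No structure was relaxed in a solvent: each number there rests on single points at the gas-phase geometries and is set against the gas phase; energies are electronic, at B3LYP-D3(BJ)/def2-SVP, the barrier counted from the complex of the two partners; 0.5 kcal/mol or less counts as about the same. In the calculation, the addition of the carbene to the triple bond has a barrier of 4.1 kcal/mol in the gas phase. Acetonitrile raises the barrier by 0.4 kcal/mol in the conductor-like model and lowers it by 0.2 kcal/mol in SMD: both count as about the same as in the gas phase. Toluene raises the barrier by 0.2 kcal/mol in the conductor-like model and lowers it by 0.3 kcal/mol in SMD: both count as about the same as in the gas phase. Acetonitrile and toluene leave the barrier about where the other does, 0.2 kcal/mol apart, both in the conductor-like model. The charges are IAO charges. The labelled atoms are the alkyne carbons C1 and C3, the carbene carbon C4 and its chlorines Cl7 and Cl8: C4-C3 and C4-C1 form, C3-C1 drops to a double bond, and Cl8-C4 and C4-Cl7 are drawn single on both sides. The labelled atoms bear 0.21 e less charge, whatever its sign, at the transition state than at the reactant end of the path. Of every 100 steps computed alike whose labelled atoms bear over 0.10 e less charge, signs aside, at the transition state, acetonitrile in the conductor-like model lowers the barrier in 31, leaves it about the same in 37 and raises it in 32: this step is one of the 37 with about the same barrier; in SMD acetonitrile leaves this step's barrier about the same.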